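One pair of starting structures, `[CH2-:9]/[N+:7](C)=[CH:2]/[C:1](C)=O` and `[CH:8]#[C:6]SC`, can join in two ways. In the chain of the former, N7 carries a formal positive charge and a methyl group, C9 is a methylene end with a formal negative charge, and C2 carries one hydrogen and an acetyl group. In the latter, the triple bond C6-C8 joins C6, which carries the methylthio group, to C8, which carries hydrogen. Each end of the chain must bond to one carbon of the triple bond, and there are two ways to pair them.

One way is drawn as `C/[N+:7]([CH2-:9])=[CH:2]\[C:1](C)=O.CS[C:6]#[CH:8]>>CS[C:6]1=[CH:8][C@H:2]([C:1](C)=O)[N:7](C)[CH2:9]1`: C2-C8 and C9-C6 form. This is the substituted carbon at unsubstituted carbon path. The other is drawn as `C/[N+:7]([CH2-:9])=[CH:2]\[C:1](C)=O.CS[C:6]#[CH:8]>>CS[C:6]1=[CH:8][CH2:9][N:7](C)[C@@H:2]1[C:1](C)=O`: C2-C6 and C9-C8 form. This is the substituted carbon at substituted carbon path.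

Both products, `CSC1=C[C@H](C(C)=O)N(C)C1` and `CSC1=CCN(C)[C@@H]1C(C)=O`, contain a five-membered ring with one nitrogen in it. In `CSC1=CCN(C)[C@@H]1C(C)=O` the ring carbons that carry the methylthio group and the acetyl group are bonded to each other, and in `CSC1=C[C@H](C(C)=O)N(C)C1` one ring carbon lies between them. How far have the new bonds come at each transition state? How high is each barrier? And what sets the two transition states apart?

Start with the pairing of C2 with C8. Here C2, with its acetyl group, meets C8, which carries hydrogen, and the methylene end C9 meets C6, with its methylthio group. The optimised structure has C2-C8 at 2.42 Å and C9-C6 at 2.40 Å at the transition state of the substituted carbon at unsubstituted carbon path.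

Now the other pairing. Here the two carbons that carry groups meet each other, C2 with its acetyl group and C6 with its methylthio group, and the methylene end C9 meets C8, which carries hydrogen. The calculation finds C2-C6 at 2.64 Å and C9-C8 at 2.28 Å at the transition state of the substituted carbon at substituted carbon path.

Where do these two saddle points stand on the way from the starting structures to the products? Bond orders are Wiberg bond orders in the IAO basis and charges are IAO charges, at B3LYP-D3(BJ)/def2-SVP. In the calculation, the transition state is early in both paths.

How high is each barrier? Unless the sentence names something else, read every energy as electronic energy at ωB97M-V/def2-TZVP on geometries from B3LYP-D3(BJ)/def2-SVP in the gas phase and every barrier as measured from the separated molecules. For the two paths here, the barrier in electronic energy above the separated molecules at ωB97M-V/def2-TZVP//B3LYP-D3(BJ)/def2-SVP in the gas phase on the substituted carbon at substituted carbon path, 1.7 kcal/mol, and that on the substituted carbon at unsubstituted carbon path, 1.4 kcal/mol, are about the same.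

How wide is the gap between the two? Computed directly, the barrier in electronic energy above the separated molecules at ωB97M-V/def2-TZVP//B3LYP-D3(BJ)/def2-SVP in the gas phase of the substituted carbon at unsubstituted carbon path and that of the substituted carbon at substituted carbon path lie 0.3 kcal/mol apart, which counts as about the same.

Can a verdict be given? The substituted carbon at unsubstituted carbon path and the substituted carbon at substituted carbon path lie too close to name a winner.

What, then, sets the two transition states apart? The two new bonds of each path come under the question again. For the pairing of C2 with C8, C2-C8 and C9-C6 are about equally far along at the transition state of the substituted carbon at unsubstituted carbon path. For the other pairing, C2-C6 at the transition state of the substituted carbon at substituted carbon path, 2.64 Å, is longer than C9-C8, 2.28 Å.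

What about the two ends of the chain? The two paths are about the same in the charge on C2 and the charge on C9, all at the transition state.

Now the two carbons of the triple bond. The calculation places -0.27 e on C8 at the transition state of the substituted carbon at unsubstituted carbon path and -0.24 e on C6. Beside these stand -0.28 e on C8 at the transition state of the substituted carbon at substituted carbon path and -0.23 e on C6.

What do the two products show? The reaction energy in electronic energy between the separate, relaxed molecules of the two sides at ωB97M-V/def2-TZVP//B3LYP-D3(BJ)/def2-SVP in the gas phase on the substituted carbon at substituted carbon path, -76.9 kcal/mol, and that on the substituted carbon at unsubstituted carbon path, -77.8 kcal/mol, are about the same.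

And what do the two paths show at the level of the geometries? The barrier in electronic energy above the separated molecules at B3LYP-D3(BJ)/def2-SVP in the gas phase on the substituted carbon at substituted carbon path, -2.0 kcal/mol, and that on the substituted carbon at unsubstituted carbon path, -1.3 kcal/mol, are about the same.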